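We begin with the ring of atoms in which the bonds change, and for that we put the whole step on the board: `Br[C:8]([CH:4]=[CH2:3])=[CH2:9].FC(F)(F)c1cccc([CH:5]=[O:1])c1>>FC(F)(F)c1cccc([C@H:5]2[CH2:3][CH:4]=[C:8](Br)[CH2:9][O:1]2)c1`. Reading the labels round, we pass from C3 to C4, C8 and C9, on to O1, then C5, and back to C3. At the saddle point these reacting atoms form a ring of six atoms, and its shape is endo.

The step drawn here, read from left to right, is a hetero-Diels-Alder reaction of a diene with a heterodienophile.

The diene `[CH2:3]=[CH:4][C:8](=[CH2:9])Br` carries the bromine on C8, and the heterodienophile `[O:1]=[CH:5]c1cccc(C(F)(F)F)c1` brings the double bond C5-O1, on a benzene ring with a trifluoromethyl group. Two bonds form: C3-C5 and C9-O1 close the new ring. Along the path, C5-O1 drops to a single bond, as do C3-C4 and C8-C9, while C4-C8 rises to a double bond.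

The saddle point and the minima on both sides are optimised at B3LYP-D3(BJ)/def2-SVP. Everything at B3LYP/def2-SVP and M06-2X/def2-TZVP is a single point on those geometries. So we have one saddle point and several levels, and the questions are plain. Which way does the barrier shift from level to level, and by how much? How high is it at each level? And what becomes of the reaction energy?

We fix our convention now: unless something else is named, barriers are counted from the separated molecules and given in electronic energy, in the gas phase, at B3LYP-D3(BJ)/def2-SVP.

We start with the shifts. In the calculation, at B3LYP-D3(BJ)/def2-SVP, in electronic energy, the D3(BJ) dispersion term lowers the barrier, counted from the separated molecules, by 9.8 kcal/mol. We take the other level next: in electronic energy in the gas phase, the change from B3LYP-D3(BJ)/def2-SVP to M06-2X/def2-TZVP//B3LYP-D3(BJ)/def2-SVP raises the barrier, counted from the separated molecules, by 5.3 kcal/mol.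

Now we write the barriers themselves beside those shifts: the barrier in electronic energy above the separated molecules in the gas phase, always with the saddle point and the minima on both sides as optimised at B3LYP-D3(BJ)/def2-SVP, comes to 20.0 kcal/mol at B3LYP-D3(BJ)/def2-SVP, 29.8 kcal/mol at B3LYP/def2-SVP and 25.3 kcal/mol at M06-2X/def2-TZVP.

Now the reaction energies, from the two reactants to the product `FC(F)(F)c1cccc([C@H]2CC=C(Br)CO2)c1`. For this step the calculation has a -24.3 kcal/mol reaction energy at B3LYP-D3(BJ)/def2-SVP in the gas phase, in electronic energy, between the separate, relaxed molecules of the two sides. Next on the board comes a -18.1 kcal/mol reaction energy at B3LYP/def2-SVP//B3LYP-D3(BJ)/def2-SVP in the gas phase, in electronic energy, between the separate, relaxed molecules of the two sides. Beside it we write a -26.3 kcal/mol reaction energy at M06-2X/def2-TZVP//B3LYP-D3(BJ)/def2-SVP in the gas phase, in electronic energy, between the separate, relaxed molecules of the two sides.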